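What sits on the reacting atoms of `FC(F)[CH2:3][OH:9].CCC[N:6]=[CH2:2]>>FC(F)[CH:3]=[O:9].CCC[NH:6][CH3:2]`? C3 carries O9, H3 and a difluoromethyl group. N6 carries a propyl group, and C2 is an unsubstituted methylene end. The step drawn here, read from left to right, is an uncatalysed transfer of two hydrogens from an alcohol to an imine. Which bonds have to change? H3-C2 and H9-N6 form, H3-C3 and O9-H9 break, C3-O9 rises to a double bond, and C2-N6 drops to a single bond.

What would one expect from these structures alone? The forecaster pictured H3 going to C2 as a hydride-like unit and H9 going to N6 as a proton. It reasoned that the methylene end would take up the hydride easily. It thought that the propyl group would help N6 accept H9. The difluoromethyl group was thought to pull electron density from the H3-C3 bond. That pull should make the hydride release harder and should raise the barrier. The forecaster judged that the release of H9 would gain too little to compensate. And which side should lie lower in energy? The forecaster reasoned that saturating the imine would release somewhat more energy than converting the alcohol to the aldehyde would consume. The difluoromethyl group should destabilise the product carbonyl and should eat into that margin. The forecaster concluded that a net release would remain.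

Which number deserves the name of barrier? The convention has to be fixed: unless something else is named, barriers are counted from the separated molecules and given in electronic energy, in the gas phase, at ωB97M-V/def2-TZVP//B3LYP-D3(BJ)/def2-SVP. The calculation gives the saddle point a barrier of 27.9 kcal/mol at ωB97M-V/def2-TZVP//B3LYP-D3(BJ)/def2-SVP in the gas phase, in electronic energy, above the separated molecules. The blind forecast of 38.0 kcal/mol for the barrier in electronic energy above the separated molecules at ωB97M-V/def2-TZVP//B3LYP-D3(BJ)/def2-SVP in the gas phase came out 10.1 kcal/mol too high.

What happens to that number once the molecules vibrate? The first correction brings a barrier of 26.5 kcal/mol at ωB97M-V/def2-TZVP//B3LYP-D3(BJ)/def2-SVP in the gas phase, in electronic energy with zero-point energy, above the separated molecules. The next kind of energy brings a barrier of 25.8 kcal/mol at ωB97M-V/def2-TZVP//B3LYP-D3(BJ)/def2-SVP in the gas phase, in enthalpy, above the separated molecules. And free energy? The count reaches a barrier of 38.5 kcal/mol at ωB97M-V/def2-TZVP//B3LYP-D3(BJ)/def2-SVP in the gas phase, in free energy (harmonic, 1 atm), above the separated molecules.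

Does the handling of soft vibrations count for anything? Grimme's treatment gives each vibration an entropy between that of a harmonic oscillator and that of a free rotor, the closer to the rotor the softer the vibration, while zero-point energy and enthalpy stay harmonic. That treatment yields a barrier of 39.5 kcal/mol at ωB97M-V/def2-TZVP//B3LYP-D3(BJ)/def2-SVP in the gas phase, in free energy (low modes after Grimme, 1 atm), above the separated molecules. What does the choice of standard state do? Moving the harmonic count to the other standard state yields a barrier of 36.6 kcal/mol at ωB97M-V/def2-TZVP//B3LYP-D3(BJ)/def2-SVP in the gas phase, in free energy (harmonic, 1 M), above the separated molecules. The low-mode count, moved likewise, stands at a barrier of 37.7 kcal/mol at ωB97M-V/def2-TZVP//B3LYP-D3(BJ)/def2-SVP in the gas phase, in free energy (low modes after Grimme, 1 M), above the separated molecules.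

Is the separated pair the right zero at all? The two partners also form a complex. Counted from there, the saddle point stands at a barrier of 38.1 kcal/mol at ωB97M-V/def2-TZVP//B3LYP-D3(BJ)/def2-SVP in the gas phase, in electronic energy, above the complex of the two partners. The same complex gives a barrier of 37.0 kcal/mol at ωB97M-V/def2-TZVP//B3LYP-D3(BJ)/def2-SVP in the gas phase, in free energy (harmonic, 1 M), above the complex of the two partners.

How far apart do the two zeros lie? Counted from the complex of the two partners the barrier in electronic energy at B3LYP-D3(BJ)/def2-SVP in the gas phase is 15.2 kcal/mol higher than counted from the separated molecules. Keep basis-set superposition in mind: with a double-zeta basis, partners that sit close use each other's basis functions, so the complex and the saddle point both come out a few kcal/mol too low relative to the separated molecules.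

Where does the step lead? The path carries a 9.3 kcal/mol reaction energy at ωB97M-V/def2-TZVP//B3LYP-D3(BJ)/def2-SVP in the gas phase, in electronic energy, between the minima at the two ends of the path. It also carries an 8.6 kcal/mol reaction energy at B3LYP-D3(BJ)/def2-SVP in the gas phase, in electronic energy, between the minima at the two ends of the path. The two sides show a 1.1 kcal/mol reaction energy at ωB97M-V/def2-TZVP//B3LYP-D3(BJ)/def2-SVP in the gas phase, in electronic energy, between the separate, relaxed molecules of the two sides. The blind forecast of -3.0 kcal/mol for the reaction energy in electronic energy between the separate, relaxed molecules of the two sides at ωB97M-V/def2-TZVP//B3LYP-D3(BJ)/def2-SVP in the gas phase came out 4.1 kcal/mol too low.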